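The bonds to be made and broken come straight from the drawing `CC(=O)[C@@H:4]1[CH:1]=[CH:8][O:2]1>>CC(=O)/[CH:4]=[CH:1]/[CH:8]=[O:2]`: O2-C4 breaks, and no pair of atoms unbonded in the reactant is joined in the product. As drawn, from left to right, this step is a four-electron ring opening of a 2H-oxete. The reactant `CC(=O)[C@@H:4]1[CH:1]=[CH:8][O:2]1` is a four-membered ring of three carbons and one oxygen, with an acetyl group on its one saturated ring carbon. The product `CC(=O)/[CH:4]=[CH:1]/[CH:8]=[O:2]` is an open chain with a methyl ketone at one end and an aldehyde at the other, and the carbon-carbon double bond between them is drawn trans. In the ring, O2 is bonded to both C4 and C8, and C8 is doubly bonded to C1. With O2-C4 gone, C1-C4 rises to a double bond, C8-C1 drops to a single bond and O2-C8 rises to a double bond. O2 and C8 make up the aldehyde group of the product. The acetyl group stands on C4, a stereocentre in the reactant and a doubly bonded carbon in the product. In this class one molecule becomes another; a single level serves throughout, B3LYP-D3(BJ)/def2-SVP in the gas phase, for geometries and harmonic frequencies too; the two reaction energies told here are taken between the reactant and the product, each at its lowest located minimum, as the product side's energy less the reactant side's. In electronic energy the reaction energy is -30.0 kcal/mol, with zero-point energy -30.4 kcal/mol: this step's correction comes to -0.4 kcal/mol. The correction is a change in zero-point energy, the energy that every vibration keeps even at absolute zero: as many molecules leave as entered, and what changes is how stiff the vibrations are. Leaving the class aside and counting all 14,077 computed steps in which one molecule becomes another, none larger than 26 non-hydrogen atoms, the median correction is 0.0 kcal/mol, four in five from -0.9 kcal/mol to +1.8 kcal/mol; where no class is known, nothing is added to the electronic reaction energy; keep a margin of 1.8 kcal/mol. Set apart as this class, 319 counted steps show a median correction of -0.5 kcal/mol, with -0.9 kcal/mol to -0.2 kcal/mol for four in five; this step's own correction lies inside that range. For a further step of the class: take 0.5 kcal/mol off its electronic reaction energy to obtain the one with zero-point energy; margin 0.4 kcal/mol, that range's farthest reach from its median; the margins told here describe the correction's spread, not the reaction energy's accuracy. Worked on this step, the rule by the count of molecules keeps -30.0 kcal/mol; computed: -30.4 kcal/mol; 0.4 kcal/mol apart, inside the count's margin of 1.8 kcal/mol. Worked with the class's median, -30.0 kcal/mol less 0.5 kcal/mol comes to -30.5 kcal/mol, 0.1 kcal/mol from the computed -30.4 kcal/mol, inside the class's margin of 0.4 kcal/mol; of the two the class's rule lands nearer.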